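What happens between the atoms of this step, and how far does its barrier depend on the calculation behind it?

Start with the drawing, `O=[N+]([O-])c1ccc([C:9](=[O:7])[N-:6][N+:5]#[C:4]c2ccccc2)cc1>>O=[N+]([O-])c1ccc(-[c:9]2[o:7][c:4](-c3ccccc3)[n:5][n:6]2)cc1`, and with what sits at the reacting atoms: C4 carries a phenyl ring, and C9 carries a benzene ring with a nitro group at the para position. The step drawn here, read from left to right, is a ring closure of an N-acyl nitrile imine to a 1,3,4-oxadiazole.

Read the reactant as a chain of five atoms: O7, C9, N6, N5, C4. At one end stands the carbonyl group, with C9 double-bonded to O7; C9 is also bonded to its aryl ring and to N6. N6 bears the formal negative charge and has two neighbours, C9 and N5. N5 bears the formal positive charge and is joined to C4 by a triple bond. C4 has two neighbours as drawn, N5 and its phenyl ring, and O7 has one, C9. The chain therefore has two open ends, O7 and C4, and these are the atoms that join.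

C4-O7 forms and closes the chain on itself. C9-O7 drops to a single bond. N6-C9 rises to a double bond. C4-N5 goes from the triple bond of the reactant to a double bond. The nitro group and both aryl rings stay as drawn, and no hydrogen moves. The product has a new five-membered ring of O7, C9, N6, N5 and C4, with the formal charges on N5 and N6 gone; O7 now bears two carbons, C9 still bears the nitro-substituted aryl ring, and C4 still bears the phenyl ring.

The geometries come from B3LYP-D3(BJ)/def2-SVP; the barriers, electronic energies in the gas phase, count from the reactant at its lowest located minimum. At B3LYP-D3(BJ)/def2-SVP this step's barrier is 6.8 kcal/mol, at B3LYP-D3(BJ)/def2-TZVP 6.7 kcal/mol: a move by -0.1 kcal/mol. The 97 steps of its class computed alike show -0.2 kcal/mol in the median for that change, eight of ten between -0.9 kcal/mol and -0.1 kcal/mol: this step lies at the upper edge of that span. The class's median move, -0.2 kcal/mol, is small: what counts on a next step of this class computed alike is the allowance: the barrier at B3LYP-D3(BJ)/def2-SVP with the median added came within 0.7 kcal/mol of the barrier at B3LYP-D3(BJ)/def2-TZVP in eight of ten or more of these steps. For this step too the sum came within the allowance: 6.6 kcal/mol, 0.1 kcal/mol from its barrier at B3LYP-D3(BJ)/def2-TZVP; taken as it is, the barrier at B3LYP-D3(BJ)/def2-SVP misses that at B3LYP-D3(BJ)/def2-TZVP by 0.1 kcal/mol; this step is itself among the 97 steps counted.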